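The forecaster's first thought was for the ring nitrogen of the substrate and the carbon that bears bromine in the fluorobenzyl bromide: `c1ccccc1-c1c(csn1)Cc1c[n:8]cc(c1)C.Fc1ccc(cc1)[CH2:6][Br:2]>>c1ccccc1-c1c(Cc2cc(C)c[n+:8](c2)[CH2:6]c2ccc(cc2)F)csn1.[Br-:2]`. The drawing makes plain which bonds are at stake: N8-C6 forms and C6-Br2 breaks. As drawn, the step is a halide displacement at carbon by the ring nitrogen of a pyridine-type ring.

The forecaster pictured N8 attacking C6 from the side opposite Br2 in a single act. It reasoned that two neutral partners would meet a strongly charge-separated transition state. The forecaster expected that separation to be costly and to be paid for mainly near the top, and that would make the transition state late. The forecaster judged N8 a fairly good nucleophile. It thought the ring methyl group would add slight donation, and it reasoned that neither ring substituent would get in the way of the lone pair. The benzylic carbon should let its ring share charge as that carbon flattens, and this should lower the barrier against a simple alkyl bromide. The para fluorine should have only a small effect. Bromide should be a good leaving group, and that should help too. The forecaster thought weak contacts between the two partners might be partly lost at the transition state, and that this might raise the barrier slightly. It expected nearby ring hydrogens to give the departing bromide some support. The forecaster concluded that these effects would balance out to one figure for the barrier. It expected C6-Br2 to be stretched clearly beyond a normal bond. It expected N8-C6 to be fairly advanced and clearly longer than a finished bond. The forecaster reasoned that the benzylic carbon would keep the transition state somewhat loose, and that lateness would outweigh this.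

Now to the calculation. The source of both energies and geometries is a neural network potential named OrbMol v2. Barriers start from the partners' complex, as gas-phase electronic energy, unless noted.

For the height of this step, the calculation gives a barrier of 28.5 kcal/mol. The blind forecast of 21.0 kcal/mol for the barrier proved 7.5 kcal/mol too low. A single initial conformer stands behind the barrier.

The computed saddle point has an angle N8-C6-Br2 of 161° in the transition state. GFN2-xTB provided both the charges and the Wiberg bond orders. The two changing bonds carry a bond order of 0.36 for N8-C6 in the transition structure and a bond order of 0.44 for C6-Br2. The substrate has given up charge at the saddle point, and the fluorobenzyl bromide has taken up charge at the saddle point.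

Now the lengths, with the bond to bromine taken up here: the computed structures show C6-Br2 measuring 1.97 Å at the path's reactant end and C6-Br2 at 2.59 Å in the transition structure. The forecast of 2.50 Å for C6-Br2 ended up 0.09 Å too short.

For the new bond to nitrogen, the computation finds N8-C6 measuring 1.50 Å at the end of the path against N8-C6 at 1.95 Å at the saddle. The forecast of 2.05 Å for N8-C6 came out 0.10 Å too long. The potential imitates ωB97M-V with def2-TZVPD.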